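Reading the drawing for this pair, cyclopentyl member: `O=[C:4]=[C:8](Cl)Cl.C[C:7]#[C:1]C1CCCC1>>C[C:7]1=[C:1](C2CCCC2)[C:8](Cl)(Cl)[C:4]1=O`. One partner is `O=[C:4]=[C:8](Cl)Cl`, with the oxygen on C4 and both chlorines on C8. The other is `C[C:7]#[C:1]C1CCCC1`, with a methyl group on C7 and the cyclopentyl ring on C1. The benzyl member keeps all of that and swaps a single group: its partner is `C[C:7]#[C:1]Cc1ccccc1`, with the benzyl group on C1 in place of the ring.

Two bonds form, C8-C1 and C4-C7. C8-C4 drops to a single bond. C7-C1, a triple bond in the starting partner, stands as a double bond in the product. Note the position of the swap: the varied group sits directly on C1, an atom that gains a bond, and C7 is its neighbour. The chlorines, the oxygen and the methyl group are identical in both members.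

Open questions. What does the swap do to the barrier? Does anything change at C8-C1, the bond on the carbon that holds the varied group? Does anything change at C4-C7, one atom further off? And where does the step end?

Energies next. Energies are given in electronic energy at ωB97M-V/def2-TZVP//B3LYP-D3(BJ)/def2-SVP in the gas phase and a barrier is counted from the separated molecules, unless something else is named. Setting the pair side by side, from the benzyl member to the cyclopentyl member the barrier in electronic energy above the separated molecules at ωB97M-V/def2-TZVP//B3LYP-D3(BJ)/def2-SVP in the gas phase goes down by 1.3 kcal/mol, from 10.6 kcal/mol to 9.3 kcal/mol.

Now the transition states, one bond at a time. The bond orders are of Wiberg's kind, in the IAO basis, at B3LYP-D3(BJ)/def2-SVP. Start with C8-C1, the new bond at the carbon holding the varied group. How long is it in each member, and how much of its change has it made? The two members are about the same in the C8-C1 distance, the share of its change in bond order that C8-C1 has made and the share of its change in bond order that C4-C7 has made, all at the transition state.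

Then C4-C7, the new bond at the carbon holding the methyl group. How long is it here? C4-C7 at the transition state of the cyclopentyl member, 1.72 Å, is shorter than that bond at the transition state of the benzyl member, 1.76 Å.

Within each member, which of the two new bonds has come further? At the transition state of the benzyl member, C4-C7 is further along than C8-C1, with 2.77 Å for C8-C1 and 1.76 Å for C4-C7 at the transition state of the benzyl member. C4-C7 is further along than C8-C1 at the transition state of the cyclopentyl member, and the optimised structure has 2.80 Å for C8-C1 and 1.72 Å for C4-C7 at the transition state of the cyclopentyl member. And where on the path does this saddle point sit? The transition state is early in both members.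

The other end of the step: the products are `CC1=C(C2CCCC2)C(Cl)(Cl)C1=O` and `CC1=C(Cc2ccccc2)C(Cl)(Cl)C1=O`, each with a four-membered ring. For the whole step, the reaction energy in electronic energy between the separate, relaxed molecules of the two sides at ωB97M-V/def2-TZVP//B3LYP-D3(BJ)/def2-SVP in the gas phase for the cyclopentyl member, -58.5 kcal/mol, is higher than that for the benzyl member, -60.7 kcal/mol.

Last check for later: how does the pair look at the geometry's own method? The barrier in electronic energy above the separated molecules at B3LYP-D3(BJ)/def2-SVP in the gas phase for the cyclopentyl member, 2.3 kcal/mol, is lower than that for the benzyl member, 4.1 kcal/mol.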